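A: Start with the atoms that react in `COC[C:2](=[CH2:4])[CH2:5][O:3][C:7](C)=[S:6]>>COC[C:2]([CH2:4][S:6][C:7](C)=[O:3])=[CH2:5]`. C7 carries a methyl group, is double-bonded to S6 and single-bonded to O3. O3 is bonded to the methylene carbon C5. C2 bears a methoxymethyl group and is double-bonded to the methylene end C4.

B: And what has changed on the right-hand side?

A: S6-C4 forms and O3-C5 breaks. C7-O3 rises to a double bond and S6-C7 drops to a single bond. C5-C2 rises to a double bond and C2-C4 drops to a single bond. The atoms S6, C7, O3, C5, C2 and C4 make up one chain, and its two ends are the atoms of the new bond.

A: The step drawn here, read from left to right, is a [3,3] rearrangement of an O-allylic thiono compound to the S-allylic thiolo compound, drawn as one step.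

B: How high is the saddle point, and does that number stay the same however a barrier is quoted?

A: Let us fix a reference. The setting, unless another is named: electronic energy, ωB97M-V/def2-TZVP//B3LYP-D3(BJ)/def2-SVP, the gas phase, with a barrier measured from the reactant at its lowest located minimum. The calculation gives a barrier that comes to 34.1 kcal/mol in electronic energy above the reactant at its lowest located minimum at ωB97M-V/def2-TZVP//B3LYP-D3(BJ)/def2-SVP in the gas phase.

B: And with zero-point energy?

A: The step then shows a barrier that comes to 32.5 kcal/mol in electronic energy with zero-point energy above the reactant at its lowest located minimum at ωB97M-V/def2-TZVP//B3LYP-D3(BJ)/def2-SVP in the gas phase.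

B: Enthalpy?

A: Next comes a barrier that comes to 32.3 kcal/mol in enthalpy above the reactant at its lowest located minimum at ωB97M-V/def2-TZVP//B3LYP-D3(BJ)/def2-SVP in the gas phase.

B: And free energy?

A: For the same saddle point there is a barrier that comes to 33.0 kcal/mol in free energy (harmonic, 1 atm) above the reactant at its lowest located minimum at ωB97M-V/def2-TZVP//B3LYP-D3(BJ)/def2-SVP in the gas phase.

B: What happens with the low modes?

A: Their treatment leads to a barrier that comes to 32.8 kcal/mol in free energy (low modes after Grimme, 1 atm) above the reactant at its lowest located minimum at ωB97M-V/def2-TZVP//B3LYP-D3(BJ)/def2-SVP in the gas phase.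

B: What is a standard state, in this context?

A: For a dissolved species, the standard state of a free energy is the fixed concentration at which that free energy is counted. Quoted that way, the step has a barrier that comes to 33.0 kcal/mol in free energy (harmonic, 1 M) above the reactant at its lowest located minimum at ωB97M-V/def2-TZVP//B3LYP-D3(BJ)/def2-SVP in the gas phase. The other treatment of the low modes gives a barrier that comes to 32.8 kcal/mol in free energy (low modes after Grimme, 1 M) above the reactant at its lowest located minimum at ωB97M-V/def2-TZVP//B3LYP-D3(BJ)/def2-SVP in the gas phase.

B: Keep the geometries and change the level: what comes out?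

A: With the saddle point and the minima on both sides kept as optimised at B3LYP-D3(BJ)/def2-SVP, the barrier in electronic energy above the reactant at its lowest located minimum in the gas phase comes to 28.5 kcal/mol at B3LYP-D3(BJ)/def2-SVP, 27.9 kcal/mol at B3LYP-D3(BJ)/6-31G(d), 31.0 kcal/mol at PBE0-D3(BJ)/def2-SVP, 32.8 kcal/mol at ωB97X-D/6-311+G(d,p) and 34.1 kcal/mol at ωB97M-V/def2-TZVP.

B: And each one against the level of the geometries?

A: With B3LYP-D3(BJ)/def2-SVP as the reference, B3LYP-D3(BJ)/6-31G(d)//B3LYP-D3(BJ)/def2-SVP moves the barrier, counted from the reactant at its lowest located minimum, by no more than 0.6 kcal/mol, in electronic energy in the gas phase: the two values count as about the same. Next, with B3LYP-D3(BJ)/def2-SVP as the reference, PBE0-D3(BJ)/def2-SVP//B3LYP-D3(BJ)/def2-SVP gives a barrier, counted from the reactant at its lowest located minimum, that is 2.5 kcal/mol higher, in electronic energy in the gas phase. Then, with B3LYP-D3(BJ)/def2-SVP as the reference, ωB97X-D/6-311+G(d,p)//B3LYP-D3(BJ)/def2-SVP gives a barrier, counted from the reactant at its lowest located minimum, that is 4.3 kcal/mol higher, in electronic energy in the gas phase.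

B: What does a continuum medium do?

A: The barrier, counted from the reactant at its lowest located minimum, moves by 0.8 kcal/mol on the way from the gas phase into a conductor-like polarizable continuum model of acetonitrile, at B3LYP-D3(BJ)/def2-SVP, in electronic energy: the two values count as about the same. Next, the barrier, counted from the reactant at its lowest located minimum, moves by 0.9 kcal/mol on the way from the gas phase into the SMD (solvation model based on density) continuum model of acetonitrile, at B3LYP-D3(BJ)/def2-SVP, in electronic energy: the two values count as about the same. For toluene, the barrier, counted from the reactant at its lowest located minimum, moves by 0.4 kcal/mol on the way from the gas phase into a conductor-like polarizable continuum model of toluene, at B3LYP-D3(BJ)/def2-SVP, in electronic energy: the two values count as about the same. Then, the barrier, counted from the reactant at its lowest located minimum, moves by 0.4 kcal/mol on the way from the gas phase into the SMD (solvation model based on density) continuum model of toluene, at B3LYP-D3(BJ)/def2-SVP, in electronic energy: the two values count as about the same.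

B: Where does the step lead?

A: The step has a reaction energy of -7.7 kcal/mol in electronic energy between the minima at the two ends of the path at B3LYP-D3(BJ)/def2-SVP in the gas phase. The calculation finds a reaction energy of -10.1 kcal/mol in electronic energy between the minima at the two ends of the path at ωB97M-V/def2-TZVP//B3LYP-D3(BJ)/def2-SVP in the gas phase.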